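What sits at the reacting atoms in `[NH:9]=[CH2:2].C[C:3](=O)[OH:8]>>C[C:3](=O)[NH:9][CH2:2][OH:8]`? You have two small molecules in front of you. The first is methanimine, with one hydrogen on N9 and two hydrogens on C2, and a double bond joining those two atoms. The second is acetic acid, where C3 is a carbonyl carbon that bears a methyl group, a doubly bonded oxygen and the hydroxyl oxygen O8. The bonds that change in this step: a carbon-nitrogen bond forms, a carbon-oxygen bond forms, a carbon-oxygen bond breaks and a carbon-nitrogen double bond becomes a single bond; the members of its class, steps that start from two molecules, drawn from a public data set and recomputed here, share this pattern. In the steps of one class the same bonds change and the same ones share an atom; the members have at most 10 non-hydrogen atoms. Now, which labelled atoms are involved? The imine nitrogen meets the carbonyl carbon, and N9-C3 forms. At that same carbon, C3-O8 breaks. Where does the hydroxyl oxygen go? It goes to the imine carbon, where C2-O8 is the new bond. And the imine double bond? C2-N9 drops to a single bond. At the saddle point the reacting atoms form a ring of four atoms: N9, C3, O8 and C2. What is new in the product? You now have an amide: C3 bears N9 in place of the hydroxyl oxygen, and C2 has become a methylene carbon between N9 and a hydroxyl group.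

Barriers from the separated molecules, in electronic energy, in the gas phase, on geometries optimised at B3LYP-D3(BJ)/def2-SVP. This step's barrier is 51.1 kcal/mol at M06-2X/def2-TZVP and 49.2 kcal/mol at ωB97M-V/def2-TZVP: it moves by -1.9 kcal/mol. The class's own record, 70 steps computed alike: a median move of -2.6 kcal/mol, eight of ten from -3.7 kcal/mol to -1.7 kcal/mol: this step lies inside that span. An estimate for a next step of the class computed alike: its barrier at M06-2X/def2-TZVP and the class's median on top, 1.1 kcal/mol either way, for the barrier at ωB97M-V/def2-TZVP; eight of ten or more of the counted steps bear that out. If nothing is added, this step's barrier at M06-2X/def2-TZVP is 1.9 kcal/mol off the one at ωB97M-V/def2-TZVP; with the median added the sum reads 48.5 kcal/mol and misses by 0.7 kcal/mol: within the allowance. This step is one of the 70 steps counted.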